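Problem. An acetyl group on the nitrogen of a three-membered ring is split off as an aldehyde: `C[C:2](=O)[N:1]1C[CH2:5]1>>C[CH:2]=O.C1[N:1]=[CH:5]1`. How high is the barrier, and what is the reaction energy? The convention for the answer is as follows. The data set of Grambow, Pattanaik and Green reports no path followed down from this saddle point; it checked that the motion of the imaginary mode fits the bonds that change. The saddle point and the energies at B97-D3/def2-mSVP are the set's: electronic energies with zero-point energy in the gas phase, each side as the set optimised it, the molecules of a side together as one complex. Ours, at B3LYP-D3(BJ)/def2-SVP on the set's geometries, are the bond orders (Wiberg, IAO basis), the IAO charges and any energy named at that level.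

Solution. Read the drawn structures side by side. In the reactant `C[C:2](=O)[N:1]1C[CH2:5]1`, N1 carries the acyl carbon C2 and is bonded to the ring carbon C5, which bears H5. In the products `C[CH:2]=O` and `[CH:5]1=[N:1]C1`, the former H5 sits on C2, and N1 and C5 share a double bond inside the small ring. So C2-H5 forms, C5-H5 breaks and C2-N1 breaks. The four atoms N1, C2, H5 and C5 make up the ring of the transition state.

What would one guess from that alone? The forecaster reasoned that a hydrogen bridging two carbons in a four-membered ring has a tight angle and poor overlap. It reasoned that the amide stabilisation would be given up as the acyl group leaves nitrogen. The forecaster thought the cyclic imine would give little back, so a costly step was expected. The hydrogen was expected to sit closer to the acyl carbon than to the ring carbon at the transition state.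

Now to the position of the hydrogen. For the geometry of the saddle point the calculation gives 1.35 Å for C2-H5 and 1.41 Å for C5-H5 and 2.08 Å for C2-N1 at the transition state. On the forming bond: the forecast of 1.35 Å for C2-H5 came out exactly right, which counts as a hit. On the breaking bond to hydrogen: the forecast of 1.45 Å for C5-H5 came out 0.04 Å too long, which counts as a hit. The bond to nitrogen is the remaining question, and here the calculation gives C2-N1 measuring 1.41 Å in the reactant. On how far the bonds have changed: the three forming and breaking bonds have made 60% of their change in bond order on average at the transition state, and the saddle point is central.

Next the energies. The calculation gives a barrier above the reactant that comes to 76.8 kcal/mol. On the height of the climb: the blind forecast of 70.0 kcal/mol for the barrier came out 6.8 kcal/mol too low. For the balance between the two sides the calculation gives a 35.9 kcal/mol reaction energy. For the way back it gives a reverse barrier above the products' complex that comes to 40.8 kcal/mol.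

The answer: a barrier of 76.8 kcal/mol above the reactant at B97-D3/def2-mSVP; a reaction energy of 35.9 kcal/mol at B97-D3/def2-mSVP.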